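`CS(=O)(=O)[N:2]=[N+:1]=[N-:6].[CH2:7]=[CH2:8]`

Five atoms make the ring I have to watch: N2, N1, N6, C8 and C7. I start by writing the step down: `CS(=O)(=O)[N:2]=[N+:1]=[N-:6].[CH2:7]=[CH2:8]>>CS(=O)(=O)[N:2]1[N:1]=[N:6][CH2:8][CH2:7]1`. The step drawn here, read from left to right, is a 1,3-dipolar cycloaddition of an azide to an alkene.

Now I read the left side, atom by atom. A methylsulfonyl group sits on N2. N2 is double-bonded to N1. N1 carries the formal positive charge and is double-bonded to N6. N6 carries the formal negative charge. That is the azide, three nitrogens in a row. The other partner has two carbons, C7 and C8, joined by a double bond, and only hydrogens besides.

Good. Now the right side. I walk round the drawn product: N2 to N1, N1 to N6, N6 to C8, C8 to C7, C7 back to N2. That walk closes a ring of five atoms. The methylsulfonyl group stays on N2. N1 and N6 share a double bond there. The formal charges are gone from the drawing.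

I compare the two sides bond by bond and commit to the list. Two bonds form: N2-C7 and N6-C8. Each carbon of the old double bond ends up on a nitrogen: C7 on N2, C8 on N6. C7-C8 drops to a single bond. N2-N1 drops to a single bond.

That finishes the drawing. The drawing gives me no energy, so I fix my conventions now. Unless something else is named, barriers are counted from the complex of the two partners and given in electronic energy, in the gas phase, at B3LYP-D3(BJ)/def2-SVP. By bond order is meant the Wiberg bond order in the IAO basis. The path has a single stage.

I keep my eye on two pairs, N2 with C7 and N6 with C8. Once 24% of the stretch of the path in which the bonds change lies behind, the electronic energy at B3LYP-D3(BJ)/def2-SVP in the gas phase has come to 16.3 kcal/mol above the complex of the two partners; N2-C7 measures 2.35 Å (bond order 0.15), N6-C8 measures 2.37 Å (0.16).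

Where does the transition state lie? The transition state is reached at 44% of the stretch of the path in which the bonds change.

How high does it stand? The calculation gives a barrier that comes to 19.2 kcal/mol above the complex of the two partners, in electronic energy at B3LYP-D3(BJ)/def2-SVP in the gas phase. Beside it stands a barrier that comes to 22.3 kcal/mol above the complex of the two partners, in electronic energy at ωB97M-V/def2-TZVP//B3LYP-D3(BJ)/def2-SVP in the gas phase.

How far have the two forming bonds come there? At the transition state the two forming bonds stand, on average, at 35% of their change in bond order; under 40% counts as early and over 60% as late, so it is early; the per cent of the stretch measures something else, the place on the way.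

I go on along the path and stay with N2-C7 and N6-C8. Once 50% of the stretch of the path in which the bonds change lies behind, the electronic energy at B3LYP-D3(BJ)/def2-SVP in the gas phase has come to 18.7 kcal/mol above the complex of the two partners; N2-C7 measures 2.10 Å (bond order 0.39), N6-C8 measures 2.08 Å (0.45). The point at 50% of that stretch is not the path's end: its energy stands 40.8 kcal/mol above the minimum at the product end of the path. The step carries a -22.1 kcal/mol reaction energy between the minima at the two ends of the path, in electronic energy at B3LYP-D3(BJ)/def2-SVP in the gas phase.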